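Which bonds between the named atoms have to be made, and which broken, in `[BH3-:3][NH3+:9].C[C:5](C)=[N:1]c1ccccc1Cl>>[BH2:3][NH2:9].C[CH:5](C)[NH:1]c1ccccc1Cl`?

The step drawn here, read from left to right, is a transfer of two hydrogens from an amine borane to an imine.

Two bonds form: H9-N1 and H3-C5. Two bonds break: H9-N9 and B3-H3. C5-N1 drops to a single bond.

What does the amine borane bring to these changes? In `[BH3-:3][NH3+:9]`, B3 and N9 are joined by a single bond. B3 bears three hydrogens, H3 among them, and a formal negative charge. N9 bears three hydrogens, H9 among them, and a formal positive charge.

What does the imine bring? In `C[C:5](C)=[N:1]c1ccccc1Cl`, C5 and N1 are joined by a double bond, and neither atom bears a hydrogen. C5 carries two methyl groups. N1 carries a benzene ring of six carbons. The chlorine sits on the ring carbon next to the one bound to N1.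

Which hydrogen goes with which atom? H9 is bound to nitrogen on both sides of the arrow: to N9 on the left, to N1 on the right. H3 is bound to boron on the left, to B3, and to carbon on the right, to C5.

What is new in the products? In `[BH2:3][NH2:9]`, B3 and N9 each bear two hydrogens, and the formal charges are gone; B3-N9 is drawn as a single bond on both sides of the arrow. In `C[CH:5](C)[NH:1]c1ccccc1Cl`, C5 bears the former H3 and N1 bears the former H9, so each of these two atoms has a new bond to hydrogen.

In this class two molecules meet at the saddle point; level, geometries and harmonic frequencies: B3LYP-D3(BJ)/def2-SVP, gas phase; both barriers count from the separated molecules. Added here is the change in zero-point energy, the energy that a molecule's vibrations keep even at absolute zero. A correction of -1.0 kcal/mol leads from 6.4 kcal/mol in electronic energy to 5.4 kcal/mol with zero-point energy. In the 49 reactions counted for this class the median correction is -1.3 kcal/mol, four in five from -1.9 kcal/mol to -0.8 kcal/mol. A margin of 0.6 kcal/mol around the electronic barrier less 1.3 kcal/mol took in at least four in five of these reactions: keep it for a further reaction. What the median correction gives here, 5.1 kcal/mol, misses the computed 5.4 kcal/mol by 0.3 kcal/mol: inside the margin. With the geometries unchanged, a better level, ωB97M-V/def2-TZVP, gives this step an electronic barrier of 14.4 kcal/mol.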